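`O=[N+]([O-])c1ccc([Se@@:4]([CH2:6][CH3:3])=[O:9])cc1`

What happens at the reacting atoms of the step below, and what does the calculation give for it? The selenium atom Se4 bears three groups as drawn: O9 on a double bond, an ethyl chain attached through its methylene carbon C6, and a benzene ring with a nitro group para to selenium. The methyl end of the chain is C3, and H3 is one of its three hydrogens. The step as drawn is `O=[N+]([O-])c1ccc([Se@@:4]([CH2:6][CH3:3])=[O:9])cc1>>[CH2:3]=[CH2:6].O=[N+]([O-])c1ccc([Se:4][OH:9])cc1`. The step drawn here, read from left to right, is a selenoxide syn elimination.

The left side is one molecule, the selenoxide. The right side is two molecules: ethene, made of C3 and C6 with their hydrogens, and the nitroarene with a hydroxyl group on selenium. One bond is new, H3-O9. Two bonds are gone: H3-C3 and C6-Se4. H3 passes from C3 to O9, while C6 keeps both of its hydrogens. C3-C6 rises to a double bond. The selenium-oxygen bond, double on the left, is single on the right. Se4 is a drawn stereocentre on the left; on the right its only neighbours are O9 and a ring carbon.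

The energies are electronic, in the gas phase; a reaction energy is the difference between the separate, relaxed molecules of the two sides; the geometries come from B3LYP-D3(BJ)/def2-SVP and stay the same at both levels. This step's reaction energy is 3.4 kcal/mol at M06-2X/def2-TZVP and 4.4 kcal/mol at ωB97M-V/def2-TZVP: the reaction energy shifts by +1.0 kcal/mol. Within the class, over 99 counted steps, the shift has its median at +1.0 kcal/mol; +0.6 kcal/mol to +1.4 kcal/mol holds eight of ten; among those counted, this step lies inside that span. For a further step in this class, add 1.0 kcal/mol to the value at M06-2X/def2-TZVP, and the result estimates its reaction energy at ωB97M-V/def2-TZVP, with a margin of 0.4 kcal/mol, as far as that span reaches from the median; what the margin covers is the shift's spread among the counted steps, not the error of either level. On this step 3.4 kcal/mol plus 1.0 kcal/mol gives 4.4 kcal/mol, which is the value computed at ωB97M-V/def2-TZVP to the tenth.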